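Which bonds have to be made and broken in `O=C1CC[N+:9](=[CH2:1])[N-:5]1.C[C:7](C)=[CH2:6]>>C[C:7]1(C)[N:5]2C(=O)CC[N:9]2[CH2:1][CH2:6]1`, and what does each reacting atom bear in the product?

As drawn, from left to right, this step is a 1,3-dipolar cycloaddition of an azomethine imine to an alkene.

Two bonds form, C1-C6 and N5-C7. What is broken is the second bond of each of two double bonds: C1-N9 drops to a single bond, and C6-C7 drops to a single bond. The azomethine imine `[CH2:1]=[N+:9]1CCC(=O)[N-:5]1` is a five-membered ring of N5, N9, two methylene carbons and a carbonyl carbon. N9 carries the formal positive charge and the double bond to C1, a methylene carbon outside the ring. N5 carries the formal negative charge and stands between N9 and the carbonyl carbon. The alkene `[CH2:6]=[C:7](C)C` has a methylene end, C6, and a second end, C7, that bears two methyl groups. The product `C[C:7]1(C)[CH2:6][CH2:1][N:9]2CCC(=O)[N:5]21` has a new five-membered ring of C1, C6, C7, N5 and N9, which shares N5 and N9 with the original ring. Both formal charges are gone, and C7 now bears N5, C6 and its two methyl groups.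

B3LYP-D3(BJ)/def2-SVP, gas phase, for energies, geometries and harmonic frequencies alike; in this class two molecules meet at the saddle point, and both barriers count from the separated molecules. At absolute zero the vibrations still hold energy, the zero-point energy; its change up to the saddle point corrects the electronic barrier. On this step a correction of +1.8 kcal/mol links the electronic barrier, 3.1 kcal/mol, to the barrier with zero-point energy, 4.9 kcal/mol. 339 steps of the class are counted: their median correction is +1.6 kcal/mol, and four of five run from +1.2 kcal/mol to +1.8 kcal/mol; this step's correction lies at the upper end of that range. Expect a further step's barrier with zero-point energy to be its electronic barrier plus 1.6 kcal/mol, with a margin of 0.4 kcal/mol, as in at least four of five counted steps of the class. 3.1 kcal/mol plus 1.6 kcal/mol makes 4.7 kcal/mol; computed: 4.9 kcal/mol; the gap, 0.2 kcal/mol, lies inside the margin.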